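What happens to the atoms when this diazo compound meets this alkene, and how high is the barrier of the step?

Start with the reaction as drawn, `c1ccc([CH:6]=[N+:1]=[N-:8])cc1.NC(=O)[CH:2]=[CH2:7]>>NC(=O)[C@@H:2]1[C@H:6](c2ccccc2)[N:1]=[N:8][CH2:7]1`, and with the groups on and next to its reacting atoms. The step drawn here, read from left to right, is a 1,3-dipolar cycloaddition of a diazo compound to an alkene.

The diazo compound is phenyldiazomethane, `c1ccc([CH:6]=[N+:1]=[N-:8])cc1`. Its chain of three reacting atoms runs C6, N1, N8. C6 carries a phenyl ring and one hydrogen, and a double bond joins it to N1. N1 bears a formal positive charge, and a second double bond joins it to the terminal N8, which bears a formal negative charge and carries no substituent. The alkene is acrylamide, `NC(=O)[CH:2]=[CH2:7]`, and its double bond joins C2 and C7. C2 carries one hydrogen and a carboxamide group, bonded through the carbonyl carbon. C7 is a methylene end with two hydrogens.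

Now compare the two sides of the arrow. Two bonds form: C6-C2 joins the carbon with the phenyl ring to the carbon with the amide, and N8-C7 joins the terminal nitrogen to the methylene end. C6-N1 drops to a single bond, and C2-C7 drops to a single bond. N8-N1 is drawn as a double bond on both sides. The product, `NC(=O)[C@@H:2]1[C@H:6](c2ccccc2)[N:1]=[N:8][CH2:7]1`, is a ring of five atoms with the formal charges gone, and C2 and C6 are drawn as stereocentres, each still bearing its hydrogen and its original group.

At the saddle point of the calculation, C6, N1, N8, C7 and C2 form a ring of five atoms, and the amide's carbonyl group is s-trans to the reacting C2-C7 double bond.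

Electronic energies in the gas phase, barriers from the separated molecules; both levels on geometries from B3LYP-D3(BJ)/def2-SVP. The barrier of this step: 8.5 kcal/mol at B3LYP-D3(BJ)/def2-SVP; 11.4 kcal/mol at B3LYP-D3(BJ)/def2-TZVP; the move, +2.9 kcal/mol. Among the 633 steps of its class computed alike the median move is +2.9 kcal/mol; between +2.1 kcal/mol and +4.3 kcal/mol lie eight of ten: this step lies inside that span. A next step of this class computed alike: its barrier at B3LYP-D3(BJ)/def2-SVP plus the class's median, give or take 1.4 kcal/mol, is what to expect at B3LYP-D3(BJ)/def2-TZVP: it held in eight of ten or more of these steps. For this step too the sum came within the allowance: 11.4 kcal/mol, 0.0 kcal/mol from its barrier at B3LYP-D3(BJ)/def2-TZVP.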